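Let us start with the left-hand structure, `Fc1c(F)c(F)c(N2[CH2:3][CH:7]=[CH:5][CH2:9]2)c(F)c1F`. It is a five-membered ring of one nitrogen and four carbons, and the nitrogen carries a benzene ring with five fluorine atoms on it. C3 and C9 flank that nitrogen, and each bears two hydrogens. The carbons next to them, C7 and C5, share the ring's double bond. We mark one hydrogen on each flanking carbon: H3 on C3 and H9 on C9.

Now the whole step goes on the board: `Fc1c(F)c(F)c(N2[CH2:3][CH:7]=[CH:5][CH2:9]2)c(F)c1F>>Fc1c(F)c(F)c(-n2[cH:3][cH:7][cH:5][cH:9]2)c(F)c1F.[H][H]`. As drawn, from left to right, this step is a loss of dihydrogen from a five-membered ring (a 1,4-elimination across the ring).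

Reading across, H3-C3 breaks, C9-H9 breaks and H3-H9 forms, and the two marked hydrogens leave as one molecule. In the ring, C3-C7 rises to a double bond, C5-C9 rises to a double bond, and C7-C5 drops to a single bond.

So what do we want to ask? How high is the saddle point of this step? From which starting point do we count it? What becomes of that number when we keep the structures and change the method? What does a surrounding medium do to it? And where does the step end up in energy?

We need a convention in place before any number: what follows is electronic energy at ωB97M-V/def2-TZVP on geometries from B3LYP-D3(BJ)/def2-SVP in the gas phase wherever nothing else is named, with each barrier counted from the reactant at its lowest located minimum. For this saddle point we have a barrier in electronic energy above the reactant at its lowest located minimum at ωB97M-V/def2-TZVP//B3LYP-D3(BJ)/def2-SVP in the gas phase that comes to 54.0 kcal/mol.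

A second starting point goes on the board, the minimum at the reactant end of the path. From there we write a barrier in electronic energy above the minimum at the reactant end of the path at ωB97M-V/def2-TZVP//B3LYP-D3(BJ)/def2-SVP in the gas phase that comes to 54.0 kcal/mol.

Next we hold the geometries still and change only the method. Keeping the structures of the saddle point and of the minima on both sides as B3LYP-D3(BJ)/def2-SVP gave them, the barrier in electronic energy above the reactant at its lowest located minimum in the gas phase is 53.0 kcal/mol at B3LYP-D3(BJ)/def2-SVP, 56.2 kcal/mol at M06-2X/6-311+G(d,p), 56.4 kcal/mol at ωB97X-D/def2-SVP, 55.7 kcal/mol at ωB97X-D/def2-TZVP and 54.0 kcal/mol at ωB97M-V/def2-TZVP.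

Let us take the shifts against the method that made those geometries, one at a time. Set against B3LYP-D3(BJ)/def2-SVP, M06-2X/6-311+G(d,p)//B3LYP-D3(BJ)/def2-SVP raises the barrier, counted from the reactant at its lowest located minimum, by 3.2 kcal/mol, both in electronic energy in the gas phase. Our next comparison has the same form: set against B3LYP-D3(BJ)/def2-SVP, ωB97X-D/def2-SVP//B3LYP-D3(BJ)/def2-SVP raises the barrier, counted from the reactant at its lowest located minimum, by 3.4 kcal/mol, both in electronic energy in the gas phase. The third one reads alongside it: set against B3LYP-D3(BJ)/def2-SVP, ωB97X-D/def2-TZVP//B3LYP-D3(BJ)/def2-SVP raises the barrier, counted from the reactant at its lowest located minimum, by 2.7 kcal/mol, both in electronic energy in the gas phase.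

Last, we wrap the molecule in a continuum. Going from the gas phase to a conductor-like polarizable continuum model of acetonitrile at B3LYP-D3(BJ)/def2-SVP, in electronic energy, moves the barrier, counted from the reactant at its lowest located minimum, by 0.3 kcal/mol, which counts as about the same, and going from the gas phase to the SMD (solvation model based on density) continuum model of acetonitrile at B3LYP-D3(BJ)/def2-SVP, in electronic energy, moves the barrier, counted from the reactant at its lowest located minimum, by 0.1 kcal/mol, which counts as about the same. With the other solvent, going from the gas phase to a conductor-like polarizable continuum model of toluene at B3LYP-D3(BJ)/def2-SVP, in electronic energy, moves the barrier, counted from the reactant at its lowest located minimum, by 0.2 kcal/mol, which counts as about the same, and going from the gas phase to the SMD (solvation model based on density) continuum model of toluene at B3LYP-D3(BJ)/def2-SVP, in electronic energy, moves the barrier, counted from the reactant at its lowest located minimum, by 0.4 kcal/mol, which counts as about the same.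

Where does the step lead? This step has a reaction energy of 8.3 kcal/mol in electronic energy between the minima at the two ends of the path at B3LYP-D3(BJ)/def2-SVP in the gas phase. It also has a reaction energy of 8.4 kcal/mol in electronic energy between the minima at the two ends of the path at ωB97M-V/def2-TZVP//B3LYP-D3(BJ)/def2-SVP in the gas phase.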